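`N#CC[S@:6]([S:9][CH3:1])=[O:4]`

The reacting atoms form a ring of five atoms, C1, H1, O4, S6 and S9, in this reaction: `N#CC[S@:6]([S:9][CH3:1])=[O:4]>>[CH2:1]=[S:9].N#CC[S:6][OH:4]`. As drawn, from left to right, this step is a syn elimination of a thiosulfinate over five centres, giving a thiocarbonyl compound and a sulfenic acid.

On the left stands a single molecule, `[CH3:1][S:9][S@:6](=[O:4])CC#N`, the thiosulfinate. Its S6 is a stereocentre as drawn and bears the cyanomethyl group, whose cyano group stands one carbon away from S6, outside the ring. Its other sulfur, S9, bears a methyl group; C1 is that methyl carbon, with H1 as one of its three hydrogens. On the right stand two molecules. One is `[CH2:1]=[S:9]`, thioformaldehyde, made up of C1, S9 and the two remaining hydrogens. The other is `N#CC[S:6][OH:4]`, the sulfenic acid that holds S6, O4 and H1. All three molecules are neutral as drawn. The one new bond is H1-O4. The two bonds that break are H1-C1 and S9-S6. C1-S9 rises to a double bond, and S6-O4 drops to a single bond.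

A reaction energy here is the product side's energy less the reactant side's, taken between the separate, relaxed molecules of the two sides; everything here is at B3LYP-D3(BJ)/def2-SVP in the gas phase, the geometries and harmonic frequencies too; the class is one in which one molecule becomes two. This step's reaction energy is 19.6 kcal/mol in electronic energy and 17.0 kcal/mol with zero-point energy: a correction of -2.6 kcal/mol. Every vibration keeps some energy even at absolute zero, its zero-point energy; where one molecule splits, some of its vibrations turn into translation and rotation of the two parts, which takes from the product side's zero-point energy. Over all 8,144 computed steps in which one molecule becomes two, whatever their class, none larger than 24 non-hydrogen atoms, around a median of -3.8 kcal/mol, four in five of the corrections lie from -5.0 kcal/mol to -2.4 kcal/mol; for any such step of a class not counted here: take 3.8 kcal/mol off its electronic reaction energy; margin 1.4 kcal/mol. Within the class, over 83 counted steps, the correction has its median at -2.5 kcal/mol; -2.8 kcal/mol to -2.0 kcal/mol holds four of five; this step lies inside that range. On a further step of the class the estimate of the reaction energy with zero-point energy is its electronic reaction energy less 2.5 kcal/mol, give or take 0.5 kcal/mol (how far that range reaches from its median); what the margin covers is the correction's spread, not the error of a reaction energy. This step by the coarser rule: 15.8 kcal/mol, against 17.0 kcal/mol from the calculation, a gap of 1.2 kcal/mol, inside that rule's margin of 1.4 kcal/mol. By the class's rule the estimate is 19.6 kcal/mol less 2.5 kcal/mol, or 17.1 kcal/mol: a gap of 0.1 kcal/mol to the computed 17.0 kcal/mol, inside that rule's margin of 0.5 kcal/mol; the nearer estimate is the class's.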